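Read the groups off the drawing; everything you need for now stands in it: `c1ccc(/[CH:8]=[CH:7]/[CH:6]=[CH:4]/COC[CH:5]=[CH2:2])nc1>>c1ccc([C@@H:8]2[CH2:2][C@@H:5]3COC[C@@H:4]3[CH:6]=[CH:7]2)nc1`. As drawn, from left to right, this step is an intramolecular Diels-Alder reaction.

What sits at the reacting atoms? C8 bears one hydrogen and a pyridine ring, joined through the ring carbon next to the nitrogen. C7 and C6 each bear one hydrogen and nothing else. C4 bears one hydrogen and a methylene group, and here the tether begins: that methylene group is bonded to an ether oxygen, the oxygen to a second methylene group, and that group to C5. C5 bears one hydrogen and is double-bonded to C2, a terminal methylene end with two hydrogens.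

So what do you have? One molecule, with a conjugated chain of four carbons, C8, C7, C6 and C4, and a separate double bond between C5 and C2, linked to that chain by a tether of three atoms.

Which bonds change? Two bonds form: C4-C5 and C8-C2. And the three double bonds of the reactant chain and its partner? C4-C6 drops to a single bond, C7-C8 drops to a single bond, and C5-C2 drops to a single bond. C6-C7, drawn single in the reactant, rises to a double bond. The pyridine ring and the tether keep all their bonds.

What is new in the product? A six-membered carbon ring runs through C8, C2, C5, C4, C6 and C7, with its one double bond at C6-C7. A five-membered ring, closed through the tether and holding the oxygen, shares the C4-C5 bond with it. C2 is now a ring methylene group, and the pyridine ring stands on C8. C4, C5 and C8 each bear one hydrogen and are each drawn with a defined configuration.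

B3LYP-D3(BJ)/def2-SVP, gas phase, for energies, geometries and harmonic frequencies alike; in this class one molecule passes through the saddle point, and both barriers count from the reactant at its lowest located minimum. The energy that vibrations keep at absolute zero, the zero-point energy, differs between starting point and saddle point: that difference is added. This reaction's barrier: 21.8 kcal/mol in electronic energy, 22.6 kcal/mol with zero-point energy; the correction is +0.8 kcal/mol. 338 reactions counted for the class: a median correction of +0.8 kcal/mol, four in five between +0.4 kcal/mol and +1.1 kcal/mol. Among these reactions a correction of +0.8 kcal/mol brought the electronic barrier to the one with zero-point energy, within a margin of 0.4 kcal/mol, in at least four cases in five. Here: 21.8 kcal/mol plus 0.8 kcal/mol makes 22.6 kcal/mol, against 22.6 kcal/mol computed: 0.0 kcal/mol apart, inside the margin.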